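Bonds to make and break in `FC(F)(F)[C:7]([CH:9]=[CH2:4])=[CH2:1].C[C:3](C=O)=[CH2:5]>>C[C@@:3]1(C=O)[CH2:1][C:7](C(F)(F)F)=[CH:9][CH2:4][CH2:5]1`: C4-C5 and C1-C3 form, with no bond lost outright, while C7-C1, C4-C9 and C5-C3 each drop to a single bond and C9-C7 rises to a double bond. The molecule carrying C1, C7, C9 and C4 is an open-chain diene, a chain of four carbons with two double bonds. C1 and C4 are its two methylene ends, and C7 and C9 are its two inner carbons. The trifluoromethyl group sits on C7, right next to C1, and C9 carries a single hydrogen. The other molecule is an unsaturated aldehyde, and it is the dienophile here. Its double bond runs from the methylene end C5 to C3, and C3 bears a methyl group and the formyl group. At the transition state the reacting atoms form a ring of six atoms. That transition state is endo, with the formyl group as the reference group, and s-cis at the carbonyl group on C3. The product has a new six-membered carbon ring, and C3 in it now bears four carbons.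

We have computed 32 reactions of this reaction's class ourselves and counted them into a card (the numbers of one class's reactions, counted together); as drawn, each of them is a Diels-Alder reaction; they all pair itaconic anhydride with a 1-substituted or 2-substituted open-chain diene, or a monosubstituted or 1,1-disubstituted alkene with a 2-substituted one; of each the card counts the path that puts the dienophile's carbonyl group on its double bond endo (under the diene, towards its two inner carbons) and places the carbon that bears it 1,3 to the diene's substituted carbon on the new ring. At ωB97M-V/def2-TZVP//B3LYP-D3(BJ)/def2-SVP in the gas phase, all energies are electronic; a barrier counts from the separated molecules. The card's median barrier is 17.0 kcal/mol, and eight of ten of its barriers lie between 14.7 kcal/mol and 19.2 kcal/mol. As an estimate for a member left out, the median of the others has a mean absolute error of 1.8 kcal/mol; for 59% of the members it lies within two kcal/mol. For this reaction the estimate, the median of the other members, is 16.7 kcal/mol. This reaction's barrier from the calculation itself is 18.4 kcal/mol. That lies inside the span of the card's middle eight tenths. Estimate and calculation lie 1.7 kcal/mol apart, the estimate too low; on the mean the card errs by 1.8 kcal/mol, so this miss is about as large. For the two forming bonds the card keeps two counts: one of the shorter and one of the longer in each reaction; at the saddle point, the shorter forming bond (C4-C5 here): between 2.03 Å and 2.13 Å in eight of ten of the card's reactions, 2.09 Å by the card's estimate, 2.09 Å in the calculation; the longer forming bond (C1-C3 here): between 2.41 Å and 2.57 Å in eight of ten of the card's reactions, 2.48 Å by the card's estimate, 2.59 Å in the calculation.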